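Note to self on this one step: how high is its barrier?

`c1c2c(cc(c1)O)O[C@@]1(C(c3c(O[C@]21CC=C(C)C)c1C[C@H](Oc1[c:1]c3OC[CH:7]=[CH2:6])C(C)=C)=O)O>>C(=C)([C@@H]1Cc2c3c(c4[c:1]([C@@H:7](CO4)[CH2:6])c2O1)C(=O)[C@@]1(O)Oc2c([C@]1(O3)CC=C(C)C)ccc(c2)O)C`

Go through the left side atom by atom. C1 is a carbon of the aromatic ring that carries the allyl ether, drawn with no hydrogen and an open valence. One ring neighbour of C1 carries the ether oxygen of the allyl group. The other ring neighbour carries the oxygen of the adjacent ring, the ring with the isopropenyl group on it. From the ether oxygen the chain runs through a methylene group to C7, and C7 is double-bonded to the terminal C6.

Now the right side. C7 is bonded to C1, and C6 is a methylene end with an open valence. So C7-C1 forms, C6-C7 turns into a single bond, and no bond is drawn as breaking.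

In kind, the step is a closure of a five-membered ring by an aryl radical on an allyl group.

Two questions about the geometry. How far apart are C7 and C1 in the transition structure? And does C6-C7 there look like the double bond on the left or the single bond on the right?

For the second one, the computed structures show a C6-C7 distance of 1.32 Å at the reactant end of the path, a C6-C7 distance of 1.34 Å at the saddle point and a C6-C7 distance of 1.49 Å at the product end of the path. The new bond comes in with C7-C1 of length 2.39 Å at the transition state and a C7-C1 distance of 1.51 Å at the path's end.

On to the energies: the measure is gas-phase free energy (low modes treated after Grimme, 298 K, 1 atm), from the minimum on the reactant side. Both energies and geometries stem from OrbMol v2, a neural network potential.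

So how high is it? The step needs a 3.0 kcal/mol barrier. And where does the step finish? The computation yields a -36.7 kcal/mol reaction energy from one end of the path to the other. The path began from one starting conformer. The potential imitates ωB97M-V/def2-TZVPD.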